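In the reactant `N#Cc1cccc([N+:7]([CH-:5][CH:3]=[CH2:6])=[CH2:9])c1`, N7 carries a phenyl ring with a cyano group meta to the nitrogen, and that aryl group is the one substituent near the reacting atoms. N7 bears the formal positive charge and is drawn with a double bond to C9, a methylene end. Its other chain neighbour is C5, which bears the formal negative charge and is joined to C3, and C3 is drawn with a double bond to C6, a second methylene end. C3, C5, C6 and C9 carry hydrogen alone. The step as drawn is `N#Cc1cccc([N+:7]([CH-:5][CH:3]=[CH2:6])=[CH2:9])c1>>N#Cc1cccc([N:7]2[CH:5]=[CH:3][CH2:6][CH2:9]2)c1`. As drawn, from left to right, this step is a 1,5-electrocyclisation of a C-vinyl azomethine ylide.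

Comparing the two sides, C9-C6 forms, and a five-membered ring closes through N7, C5, C3, C6 and C9. N7-C9 drops to a single bond, C3-C6 drops to a single bond, and C5-C3 rises to a double bond. Both formal charges are gone in the drawn product. Three questions are open. Does the ring closure pass through an intermediate? How far apart are the two methylene ends at the saddle point, and how far has the new bond come there? Do these two ends change in charge on the way?

In what comes next, bond orders are Wiberg bond orders in the IAO basis and charges are IAO charges, at B3LYP-D3(BJ)/def2-SVP. The saddle point has a single imaginary frequency of 396i cm-1, and the path runs in one stage. The optimised structure there has C9-C6 measuring 2.50 Å at the transition state, and the ring at the other end of the path has C9-C6 measuring 1.55 Å at the product end of the path. The new bond shows a bond order of 0.43 for C9-C6 at the transition state, and C9-C6 stands at 31% of its change in bond order. The three bonds of the shifting double-bond system show a bond order of 1.26 for N7-C9, a bond order of 1.49 for C5-C3 and a bond order of 1.47 for C3-C6. On the question of position along the path, the saddle point is early.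

As for the two methylene ends, the path starts with -0.33 e on C9 at the reactant end of the path and -0.35 e on C6. The saddle point holds -0.28 e on C9 at the transition state and -0.33 e on C6.

What remains is the energy of the step: how high is the saddle point, and where does the path end? Here, energies are given in electronic energy at M06-2X/def2-TZVP//B3LYP-D3(BJ)/def2-SVP in the gas phase, unless something else is named, and a barrier is counted from the reactant at its lowest located minimum. The calculation places the ring closure at an 8.6 kcal/mol barrier in electronic energy above the reactant at its lowest located minimum at M06-2X/def2-TZVP//B3LYP-D3(BJ)/def2-SVP in the gas phase. The ring compound `N#Cc1cccc(N2C=CCC2)c1` closes the step with a reaction energy in electronic energy between the separate, relaxed molecules of the two sides at M06-2X/def2-TZVP//B3LYP-D3(BJ)/def2-SVP in the gas phase that comes to -48.3 kcal/mol.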